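In `C/[CH:5]=[N+:3](/C)[O-:6].C/[N:7]=[CH:9]/CC(F)(F)F>>C[C@H:5]1[N:3](C)[O:6][C@@H:9](CC(F)(F)F)[N:7]1C`, two bonds have to be made, C5-N7 and O6-C9, and none has to be broken outright: C5-N3 drops to a single bond and N7-C9 drops to a single bond. The step drawn here, read from left to right, is a 1,3-dipolar cycloaddition of a nitrone to an imine.

The nitrone `C/[CH:5]=[N+:3](/C)[O-:6]` carries its double bond between C5 and N3. C5 bears a methyl group and one hydrogen. N3 bears a methyl group of its own, the formal positive charge and the oxygen O6, and O6 holds the formal negative charge. The imine `C/[N:7]=[CH:9]/CC(F)(F)F` carries its double bond between N7 and C9. N7 bears a methyl group and has no hydrogen. C9 bears one hydrogen and a methylene group, and that methylene group ends in a trifluoromethyl group. The carbon end of the nitrone, C5, is joined to the nitrogen of the imine, N7, and the oxygen end, O6, is joined to the carbon of the imine, C9. At the saddle point the reacting atoms form a ring of five atoms, and the transition state is endo.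

The product `C[C@H:5]1[N:3](C)[O:6][C@@H:9](CC(F)(F)F)[N:7]1C` holds a new saturated ring of five atoms, made up of one oxygen, two nitrogens and two carbons, and the formal charges of the nitrone are gone. C5 now bears its methyl group, its hydrogen, N3 and N7, while C9 bears its hydrogen, the side chain with the trifluoromethyl group, O6 and N7. Both carbons are stereocentres as drawn.

Geometries from B3LYP-D3(BJ)/def2-SVP; on them electronic energies in the gas phase, barriers from the separated molecules. This step's barrier is 12.9 kcal/mol at M06-2X/def2-TZVP and 11.9 kcal/mol at ωB97M-V/def2-TZVP: it moves by -1.0 kcal/mol. That move has a median of -0.7 kcal/mol in its class (56 steps computed alike) and runs from -1.1 kcal/mol to -0.2 kcal/mol in eight of ten: this step lies inside that span. For a next step of this class computed alike: add the class's median to the barrier at M06-2X/def2-TZVP and allow for 0.5 kcal/mol: in eight of ten or more of these steps the sum lay that near the barrier at ωB97M-V/def2-TZVP. For this step too the sum came within the allowance: 12.2 kcal/mol, 0.3 kcal/mol from its barrier at ωB97M-V/def2-TZVP; without the median added the miss is 1.0 kcal/mol; this step is one of the 56 steps counted.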